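`O=C(O)CSc1c[cH:8][c:1]2c(o[n:3][c:4]2-[c:6]2[c:2]([F:7])ccc[cH:9]2)c1Cl`
`CC[C@H](C)N(C)C(=O)c1nc2ccc(Cl)[cH:14][c:11]2[c:10](-[c:13]2[cH:15]ccc[c:17]2[Cl:12])[n:18]1`

A single bond between aromatic rings is what moves here: C6-C4 in `O=C(O)CSc1c[cH:8][c:1]2c(o[n:3][c:4]2-[c:6]2[c:2]([F:7])ccc[cH:9]2)c1Cl` and C10-C13 in `CC[C@H](C)N(C)C(=O)c1nc2ccc(Cl)[cH:14][c:11]2[c:10](-[c:13]2[cH:15]ccc[c:17]2[Cl:12])[n:18]1`. In each drawing this bond links a halogen-bearing benzene ring to the heterocyclic half of a fused bicycle, and apart from that halogen the pendant ring carries only hydrogens. The drawings part at the heterocycle. C4 lies in a five-membered ring in which an oxygen is bonded to N3, whereas C10 lies in a six-membered ring holding N18 and a further nitrogen. The halogen on the pendant ring changes too.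

Further out, the fused benzene ring of case A carries a chlorine and a sulfur bearing a carboxymethyl chain. The fused benzene ring of case B carries a chlorine, and the carbon between its ring nitrogens carries an amide whose nitrogen holds a methyl and a secondary butyl group. Both of these side groups sit away from the moving bond, and the account below follows the atoms flanking that bond.

The step, each time, is a biaryl-type turn through the plane. Gas phase and electronic energy hold throughout, and the start of the turn is the zero. Structures and energies are those of the neural network potential OrbMol v2, which imitates ωB97M-V/def2-TZVPD; each barrier comes from one starting conformer only. One saddle point was located for each; other ways were not computed.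

Case A comes first, starting from the drawing and ending with the energies. Of the four atoms beside the axis of case A, C1 belongs to a fused ring, N3 is bare, C2 bears a fluorine and C9 bears a hydrogen. In the flat form of case A C2 lines up with N3, and C9 with C1. The twist about C6-C4 of case A reads 0° at the transition state, against about 50° in the first minimum and about 50° in the second minimum. At the transition state F7···N3 of case A is down to 2.61 Å, and H9···H8 of case A closes to 1.89 Å at the transition state. C6-C4 of case A reads 1.48 Å at the transition state, against 1.47 Å in the first minimum and 1.47 Å in the second minimum. At the transition state the angle C6-C4-C1 of case A comes to 129°; it is 127° in the first minimum and 127° in the second minimum. The computed profile gives a barrier of 2.9 kcal/mol for case A. The two minima of case A lie 0.1 kcal/mol apart, too little to call one the lower.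

Case B follows in the same order. Around C10-C13 of case B, C11 belongs to a fused ring, N18 is bare, C17 bears a chlorine and C15 bears a hydrogen. Going through the plane brings C11 of case B past C15 and N18 past C17. In the first minimum the twist of one ring against the other of case B is about 70°, at the transition state 11°, in the second minimum about 70°. At the transition state H14···H15 of case B is down to 1.65 Å, and N18···Cl12 of case B closes to 2.78 Å at the transition state. C10-C13 of case B is 1.49 Å in the first minimum, 1.50 Å at the transition state and 1.49 Å in the second minimum. The angle C10-C13-C17 of case B is 122° in the first minimum, 123° at the transition state and 122° in the second minimum. The computed profile here yields a 17.5 kcal/mol barrier for case B. Start and end of case B differ by 0.9 kcal/mol and count as level.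

Set side by side, the saddle points give one comparison. Case A passes over a barrier 14.6 kcal/mol lower than that of case B. These are different molecules, so a gap between them need not come from the axis or ring alone.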